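In `c1ccc([C:8]2=[CH:7][CH:5]=[CH:3][C@@H:9]2[SiH3:2])nc1>>c1ccc([C:8]2=[CH:9][C@@H:3]([SiH3:2])[CH:5]=[CH:7]2)nc1` one bond is made and one is broken. Si2-C3 forms. Si2-C9 breaks. The silyl group leaves one ring carbon for another, and these two carbons are directly bonded to each other throughout.

What does the starting ring look like? It is a five-membered ring of carbons, running C9, C8, C7, C5, C3 and back to C9. Its double bonds as drawn are C7-C8 and C3-C5. C9 is the one saturated ring carbon, and it carries the silyl group and one hydrogen. C8 carries a six-membered ring with one nitrogen, attached through the carbon beside that nitrogen. C3, C5 and C7 carry one hydrogen each. The silyl group and the nitrogen ring therefore stand on neighbouring carbons.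

What must happen to the double bonds? Once Si2-C3 is made, C3 has four neighbours: silicon, hydrogen, C5 and C9. C3-C5 therefore drops to a single bond. With Si2-C9 broken, C9 has three neighbours, and C9-C8 rises to a double bond. C7-C8 drops to a single bond, and C5-C7 rises to a double bond.

Which atoms have a double bond on both sides of the arrow? C8 does, to C7 in the reactant and to C9 in the product. C5 does, to C3 and then to C7. C7 does, to C8 and then to C5.

What does the product look like? The same five carbons form the ring, now with double bonds C8-C9 and C5-C7. C3 is the saturated ring carbon, with the silyl group and one hydrogen. C8 still carries the nitrogen ring, and C9, with its hydrogen, stands between the carbon bearing the nitrogen ring and the carbon bearing silicon. Both sides of the arrow are cyclopentadienes with two ring double bonds each. The nitrogen ring and the bonds to hydrogen appear nowhere among the changes.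

Each number in a solvent rests on single points at the gas-phase geometries, in electronic energy at B3LYP-D3(BJ)/def2-SVP, and is set against the gas phase; the barrier is counted from the minimum at the reactant end of the path; up to 0.5 kcal/mol counts as about the same. The calculation finds a barrier of 15.1 kcal/mol in the gas phase.

In acetonitrile the conductor-like model lowers the barrier by 0.6 kcal/mol and SMD lowers it by 0.6 kcal/mol. In toluene the conductor-like model lowers the barrier by 0.3 kcal/mol and SMD lowers it by 0.1 kcal/mol: both count as about the same as in the gas phase.

Between the two solvents in the conductor-like model the barrier differs by 0.3 kcal/mol, which counts as about the same.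

By charge is meant the IAO charge. The labelled atoms are the silicon Si2 and the ring carbons C3, C5, C7, C8 and C9, where Si2-C3 forms, Si2-C9 breaks, C9-C8 and C5-C7 rise to double bonds, and C3-C5 and C7-C8 drop to single bonds. At the transition state the labelled atoms bear about as much charge, signs aside, as at the reactant end of the path: within 0.10 e. In every 100 of the 8,461 steps computed alike whose labelled atoms bear about as much charge, signs aside, at the transition state, within 0.10 e, acetonitrile in the conductor-like model lowers the barrier in 54, raises it in 13 and leaves it about the same in 33: this step belongs to the 54 with the lower barrier; in SMD acetonitrile lowers this step's barrier.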